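`C[N:7]=[CH2:2].[H]/N=[C:5](/C)[NH2:9]`

Which of C2-N9, N7-C5, C5-N9 and C2-N7 have to be made, and which broken, in `C[N:7]=[CH2:2].[H]/N=[C:5](/C)[NH2:9]>>[H]/N=[C:5](/C)[N:7](C)[CH2:2][NH2:9]`?

What changes in this step is this: two carbon-nitrogen bonds form, a carbon-nitrogen bond breaks and a carbon-nitrogen double bond becomes a single bond; the class of this step holds steps that start from two molecules, taken from a public data set and computed anew, that share one pattern of such changes with it. The class takes in which changing bonds share an atom and leaves out all else in a structure; in size the members go up to 10 non-hydrogen atoms.

What are the two molecules? `C[N:7]=[CH2:2]` is an imine: C2 is a methylene end with two hydrogens, joined by a double bond to N7, and N7 carries a methyl group. `[H]/N=[C:5](/C)[NH2:9]` is an amidine: C5 carries a methyl group, a double bond to an imino nitrogen that has one hydrogen, and a single bond to N9, an amino nitrogen with two hydrogens.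

Which atom pairs with which? C2-N9 forms, joining the amino nitrogen to the methylene carbon of the imine. N7-C5 forms, joining the imine nitrogen to the amidine carbon. C5-N9 breaks, which parts the amino nitrogen from its original carbon. C2-N7 drops to a single bond. The four reacting atoms C2, N7, C5 and N9 form a ring of four atoms at the saddle point.

What is new in the product? In `[H]/N=[C:5](/C)[N:7](C)[CH2:2][NH2:9]`, N7 bears three single bonds, to its methyl group, to C2 and to C5. C2 now bears the amino group of N9, and C5 bears N7 in the place of N9.

In this class two molecules meet at the saddle point; its barriers here are measured from the separated molecules, at B3LYP-D3(BJ)/def2-SVP, on that level's own geometries and harmonic frequencies, each gas ideal at 1 atm, 298.15 K. The Gibbs free energy of activation is the electronic barrier plus the changes in zero-point energy and thermal enthalpy, plus the entropy term, which is minus the temperature times the change in entropy. In electronic energy the barrier is 48.1 kcal/mol, in free energy 62.1 kcal/mol: this step's correction comes to +14.0 kcal/mol. At the saddle point the two partners travel and tumble as one body; the free motion that is lost shows in the entropy term, +13.6 kcal/mol by itself. Over 102 counted steps of the class: a median correction of +13.9 kcal/mol, +12.0 kcal/mol to +15.1 kcal/mol for four in five; this step's correction lies inside that range. Adding 13.9 kcal/mol to the electronic barrier of each of these steps gave the one in free energy to within 1.9 kcal/mol in at least four cases in five: the margin to keep. Checked on this step itself: 62.0 kcal/mol from the rule, 62.1 kcal/mol from the calculation, a distance of 0.1 kcal/mol, inside the margin.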